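The step as drawn is `Clc1ccccc1/[CH:5]=[CH:8]/[CH2:2][N:6]=[N+:9]=[N-:7]>>Clc1ccccc1[C@H:5]([N:7]=[N+:9]=[N-:6])[CH:8]=[CH2:2]`. As drawn, from left to right, this step is a [3,3]-sigmatropic shift of an allylic azide (Winstein rearrangement). At one end of the three-carbon chain, C5 carries one hydrogen and a benzene ring with a chlorine on the ring carbon next to the point of attachment. C8, in the middle, carries one hydrogen and shares the double bond of the reactant with C5. At the other end, C2 is a methylene carbon bonded to N6 of the azide group, whose nitrogens run N6, N9, N7, with the formal negative charge on N7. In the product the azide group sits on C5 through N7, and the formal negative charge stands on N6, now the free end. N7-C5 forms and N6-C2 breaks. C8-C5 drops to a single bond, and C2-C8 rises to a double bond, a terminal alkene with C2 as its methylene end. C5 now bears four different groups: hydrogen, the chlorinated ring, the azide group and that alkene, and the drawing gives it one definite configuration. Each barrier stands above the reactant at its lowest located minimum; barriers are told in electronic energy, at B3LYP-D3(BJ)/def2-SVP; no structure was relaxed in a solvent model: each such model acts on the gas-phase geometries as they are. This step has a barrier of 25.3 kcal/mol in the gas phase and one of 23.2 kcal/mol in a conductor-like polarizable continuum model of acetonitrile; that makes a shift of -2.1 kcal/mol. Looking at all 140 counted steps of this class, the same change of medium shifts the barrier by -1.7 kcal/mol in the median, and by -2.6 kcal/mol to -0.7 kcal/mol in eight of ten; this step is one of the counted; it lies within that span. Should a further step of the class come up, take 1.7 kcal/mol off the value in the gas phase, and the result estimates that step's barrier in the conductor-like model of acetonitrile; the margin that goes with the estimate is 1.0 kcal/mol (so far does the span reach from its median); that margin is on the change of medium alone; with 1.0 kcal/mol of margin on 1.7 kcal/mol, eight cases of ten share the sign of the shift, while its size runs from -2.6 kcal/mol to -0.7 kcal/mol. On the present step 25.3 kcal/mol less 1.7 kcal/mol comes out at 23.6 kcal/mol, beside 23.2 kcal/mol computed in the conductor-like model of acetonitrile, so that 0.4 kcal/mol lies between the two, inside the margin; without the 1.7 kcal/mol of the rule the gap is 2.1 kcal/mol.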